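Start with the groups on the reacting atoms in `CS(=O)(=O)[CH-:9][N+:2](C)(C)[CH2:1][CH:3]=[CH2:5]>>CS(=O)(=O)[C@H:9]([CH2:5][CH:3]=[CH2:1])[N:2](C)C`. As drawn, from left to right, this step is a [2,3]-sigmatropic rearrangement of an allylic sulfonium or ammonium ylide. On the left, C9 carries a formal negative charge, one hydrogen and a methylsulfonyl group, and it is bonded to N2. N2 carries a formal positive charge and two methyl groups, and its remaining bond goes to C1. C1 is a methylene carbon joined to C3, and C3 is joined by a double bond to C5, a methylene end. The reactant is one neutral molecule, with its two opposite formal charges on neighbouring atoms and an allyl group on the nitrogen. On the right stands a molecule with formal charges on neither N2 nor C9. The new bond is C5-C9, and C1-N2 is gone. C3-C1 rises to a double bond, and C5-C3 drops to a single bond. C1 is now the methylene end of a vinyl group, and C5 is a methylene carbon linking C3 to C9. N2 is now a neutral amine nitrogen. C9 bears four different groups, namely hydrogen, methylsulfonyl, dimethylamino and the chain through C5, and it is drawn as a stereocentre of one defined configuration. Reaction energies are differences between the reactant and the product, each at its lowest located minimum; the comparison is of electronic energies in the gas phase; both levels are run on one set of geometries, from B3LYP-D3(BJ)/def2-SVP. This step's reaction energy is -47.4 kcal/mol at B3LYP-D3(BJ)/def2-SVP and -44.4 kcal/mol at B3LYP-D3(BJ)/def2-TZVP; that is a shift of +3.0 kcal/mol. For this class (43 counted steps), the median shift is +5.6 kcal/mol, with eight of ten between +1.6 kcal/mol and +6.2 kcal/mol; this step, one of those counted, lies inside that span. On a further step of the class, add 5.6 kcal/mol to its reaction energy at B3LYP-D3(BJ)/def2-SVP to estimate the one at B3LYP-D3(BJ)/def2-TZVP, usually to within 4.0 kcal/mol, as far as that span reaches from the median; that margin is on the change of level alone. On this step: -47.4 kcal/mol plus 5.6 kcal/mol gives -41.8 kcal/mol; the value computed at B3LYP-D3(BJ)/def2-TZVP is -44.4 kcal/mol; the two values lie 2.6 kcal/mol apart, inside the margin.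

How often such an estimate holds was counted on some computed cases of the class; for further cases it may hold less often.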